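`[CH:1]#[N+:8][CH2-:6].C[C:3](C)=[N:9]CC#N>>C[C:3]1(C)[CH:1]=[N:8][CH2:6][N:9]1CC#N`

`C[C:1]#[N+:8][CH2-:6].C[C:3](C)=[N:9]CC#N>>C[C:1]1=[N:8][CH2:6][N:9](CC#N)[C:3]1(C)C`

The pair shown is made of two reactions of a single class: from left to right as drawn, a 1,3-dipolar cycloaddition of a nitrile ylide to an imine each time.

The single change between the two reactions stands on C1: the hydrogen member has a hydrogen atom there, the methyl member a methyl group. On the left-hand side of each reaction stand two molecules. One is the nitrile ylide, a chain of C1, N8 and C6 in which C1 is triply bonded to the positively charged N8 and C6 is a methylene end with the negative charge. The other is the imine, whose C3 bears two methyl groups and is double-bonded to N9, and whose N9 bears a cyanomethyl group. On the right-hand side stands one neutral molecule, a five-membered ring of C1, N8, C6, N9 and C3. In both members the right-hand side has two bonds that the left-hand side has not: C1-C3 forms and C6-N9 forms. C3-N9 drops to a single bond, and the carbon-nitrogen triple bond of the ylide stands as a double bond in the ring. No bond breaks. On both sides the changed group sits directly on C1, one of the atoms whose bonds change: on the left at the end of the ylide chain, on the right on the ring carbon bonded to C3.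

Reactants and products keep the structures optimised at B3LYP-D3(BJ)/def2-SVP, where their harmonic frequencies are computed as well; which member has the lower, that is the more negative, reaction energy is said only for differences above 1.0 kcal/mol; one definition serves both members: right-hand side less left-hand side, taken between the separate, relaxed molecules of the two sides; the four reaction energies are computed at B3LYP-D3(BJ)/def2-SVP for the gas phase; free energy is meant at 298.15 K, with each molecule as an ideal gas at 1 atm; both reactions join two molecules into one; the entropy lost with the free motion of two molecules enters only the free energy, with a plus sign.

The hydrogen member has a reaction energy of -60.6 kcal/mol in electronic energy, the methyl member one of -62.6 kcal/mol: a difference of 2.0 kcal/mol, and the methyl member lies lower.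

In free energy the reaction energy of the hydrogen member is -40.8 kcal/mol and that of the methyl member -42.2 kcal/mol, so that the methyl member lies 1.4 kcal/mol lower.

The difference, the methyl member's reaction energy less the hydrogen member's, is itself a reaction energy: that of a formal exchange, the methyl member's reaction run forwards and the hydrogen member's run backwards.

On going from electronic energy to free energy the reaction energy of the hydrogen member shifts by +19.8 kcal/mol, the one of the methyl member by +20.4 kcal/mol; the difference reads -2.0 kcal/mol in electronic energy and -1.4 kcal/mol in free energy and so changes by 0.6 kcal/mol.

For 41 pairs from 41 reactions of the class, this change of the kind of energy shifts a reaction energy by 19.2 kcal/mol and the difference within a pair by 0.3 kcal/mol, median sizes; in eight pairs out of ten the difference changes by at most 0.5 kcal/mol; a lower member can be named in electronic energy in 35 pairs: in free energy the same member is lower in 32, the other in none, and the call is too close in 3; that count includes this pair.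

Given a further pair from this class, take the difference in free energy to be its value in electronic energy: within 0.5 kcal/mol of that value eight times out of ten; of the 35 ranked pairs the ranking survives in 32; one reaction energy alone shifts by 19.2 kcal/mol in the median, at least double the 0.3 kcal/mol of a difference; whether the harmonic treatment is right in itself, these counts do not say.

Held against that rule, this pair's difference changes by 0.6 kcal/mol, outside the rule's 0.5 kcal/mol; the ranking is the same both times: the methyl member lies lower in electronic energy and in free energy.

How often such an estimate holds was counted on some computed cases of the class; for further cases it may hold less often.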